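`Fc1c(F)c(F)c([C:8]#[N+:1][S-:2])c(F)c1F.C[C:5]#[C:4]Br>>C[c:5]1[s:2][n:1][c:8](-c2c(F)c(F)c(F)c(F)c2F)[c:4]1Br`

`Fc1c(F)c(F)c([C:8]#[N+:1][S-:2])c(F)c1F.CS[C:4]#[C:5]C>>CS[c:4]1[c:8](-c2c(F)c(F)c(F)c(F)c2F)[n:1][s:2][c:5]1C`

Each of the two reactions drawn here, read from left to right, is a 1,3-dipolar cycloaddition of a nitrile sulfide to an alkyne.

A single group separates the two structures: C4 of the alkyne carries a bromine atom in the bromo member and a methylthio group, bound through its sulfur, in the methylthio member. The remaining atoms of the drawing are common to both reactions. The nitrile sulfide carries a pentafluorophenyl ring on C8. Its C8 is triple-bonded to N1, and N1, with a formal positive charge, is bonded to S2, with a formal negative charge. The alkyne is a substituted propyne: its triple bond joins C4 to C5, and C5 carries a methyl group. Two bonds form in each reaction, C8-C4 and S2-C5, and no bond between the reacting atoms breaks. C8-N1 and C4-C5, drawn triple in the reactants, stand as ring bonds in the product. The group that is changed sits directly on C4, an atom that gains a bond, and it is attached to neither C8 nor S2, the atoms of the nitrile sulfide that take up the new bonds. Each product is an isothiazole, a five-membered ring of S2, N1, C8, C4 and C5, with the pentafluorophenyl ring on C8, the methyl group on C5 and the varied group on C4.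

Both members' barriers are counted from the separated molecules; at 1.0 kcal/mol or less a gap counts as too close to call; the level and the medium stay the same throughout: B3LYP-D3(BJ)/def2-SVP, in the gas phase; both kinds of energy are computed on one set of geometries, optimised at B3LYP-D3(BJ)/def2-SVP, with the harmonic frequencies from there; for the free energies every molecule counts as an ideal gas at 1 atm and 298.15 K; from two separated molecules a barrier in free energy also counts the free motion that is lost when the two move as one at the saddle point, which the electronic energy leaves out.

The barriers in electronic energy are 7.6 kcal/mol for the bromo member and 5.9 kcal/mol for the methylthio member; the gap is 1.7 kcal/mol, and the lower barrier is the methylthio member's.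

The bromo member comes to a barrier of 18.5 kcal/mol in free energy, the methylthio member to one of 19.4 kcal/mol: 0.9 kcal/mol apart, and so too close to call.

The change from electronic energy to free energy moves the bromo member's barrier by +10.9 kcal/mol and the methylthio member's by +13.5 kcal/mol; with its sign, as the methylthio member's barrier less the bromo member's, the gap reads -1.7 kcal/mol and then +0.9 kcal/mol: a move of 2.6 kcal/mol.

Taking the counted pairs of the class together, 343 pairs of 273 reactions, by size, the median move is 11.8 kcal/mol for a barrier and 0.4 kcal/mol for a gap, and eight gaps of ten move by 1.0 kcal/mol or less; of the 116 pairs whose gap is called in electronic energy, the order in free energy is the same in 84, the reverse in none and too close to call in 32; the count takes in this pair too.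

Should a further pair of this class come up, take the gap in electronic energy as the estimate of the gap in free energy, usually to within 1.0 kcal/mol; against a gap's 0.4 kcal/mol, a barrier's own median move is 11.8 kcal/mol: twice as much or more; the 1.0 kcal/mol comes from the spread of the gaps' moves and says nothing of the error of the harmonic treatment.

With 2.6 kcal/mol, the move of this pair's gap lies beyond the allowance of 1.0 kcal/mol; the pair's order, called in electronic energy, comes too close to call in free energy.

How often such an estimate holds was counted on some computed cases of the class; for further cases it may hold less often.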